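`CO[C:6](=[CH2:7])[O:5][CH2:8][C:3](C(F)(F)F)=[CH2:1]`

Six atoms carry every change of this step: C1, C3, C8, O5, C6 and C7, which at the saddle point form a ring of six atoms in a chair shape. The reactant `CO[C:6](=[CH2:7])[O:5][CH2:8][C:3](C(F)(F)F)=[CH2:1]` holds them as an open chain. C7 is a methylene end joined by a double bond to C6, which also bears a methoxy group. O5 links C6 to the methylene carbon C8. C8 is attached to C3, the carbon with the trifluoromethyl group, and C3 is joined by a double bond to the methylene end C1.

The two ends of this chain meet, and C7-C1 forms. In the same step O5-C8 breaks. The four bonds between them shift: C6-O5 rises to a double bond and C8-C3 rises to a double bond, while C7-C6 drops to a single bond and C3-C1 drops to a single bond. The product `CO[C:6]([CH2:7][CH2:1][C:3](C(F)(F)F)=[CH2:8])=[O:5]` is therefore a methyl ester whose carbonyl oxygen is O5, with a chain from C6 through C7 and C1 to C3, and C8 has become the new methylene end.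

The saddle point and the minima on both sides were optimised at B3LYP-D3(BJ)/def2-SVP in the gas phase; each further level is a single point on those structures. How high is the barrier, and by how much does the number differ when another level evaluates the same structures? A convention comes before any energy: unless something else is named, an energy here is an electronic energy at B3LYP-D3(BJ)/def2-SVP in the gas phase, and a barrier is counted from the reactant at its lowest located minimum.

The shifts are taken with the basis set changed, then with the two other levels. For this saddle point, going from B3LYP-D3(BJ)/def2-SVP to B3LYP-D3(BJ)/def2-TZVP//B3LYP-D3(BJ)/def2-SVP, in electronic energy in the gas phase, moves the barrier, counted from the reactant at its lowest located minimum, by 0.6 kcal/mol, which counts as about the same. With the next level, going from B3LYP-D3(BJ)/def2-SVP to M06-2X/6-311+G(d,p)//B3LYP-D3(BJ)/def2-SVP, in electronic energy in the gas phase, raises the barrier, counted from the reactant at its lowest located minimum, by 3.8 kcal/mol. For the remaining level, going from B3LYP-D3(BJ)/def2-SVP to M06-2X/6-31G(d)//B3LYP-D3(BJ)/def2-SVP, in electronic energy in the gas phase, raises the barrier, counted from the reactant at its lowest located minimum, by 3.2 kcal/mol.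

What are the barriers themselves? In the same order of levels, with the saddle point and the minima on both sides kept as optimised at B3LYP-D3(BJ)/def2-SVP, the barrier in electronic energy above the reactant at its lowest located minimum in the gas phase comes to 18.5 kcal/mol at B3LYP-D3(BJ)/def2-SVP, 18.0 kcal/mol at B3LYP-D3(BJ)/def2-TZVP, 22.3 kcal/mol at M06-2X/6-311+G(d,p) and 21.7 kcal/mol at M06-2X/6-31G(d).

What does the step release or cost between its two ends? The geometry's own level yields a -37.2 kcal/mol reaction energy in electronic energy between the separate, relaxed molecules of the two sides at B3LYP-D3(BJ)/def2-SVP in the gas phase. The single points then give a -36.9 kcal/mol reaction energy in electronic energy between the separate, relaxed molecules of the two sides at B3LYP-D3(BJ)/def2-TZVP//B3LYP-D3(BJ)/def2-SVP in the gas phase. Next stands a -36.6 kcal/mol reaction energy in electronic energy between the separate, relaxed molecules of the two sides at M06-2X/6-311+G(d,p)//B3LYP-D3(BJ)/def2-SVP in the gas phase. The series closes with a -37.0 kcal/mol reaction energy in electronic energy between the separate, relaxed molecules of the two sides at M06-2X/6-31G(d)//B3LYP-D3(BJ)/def2-SVP in the gas phase.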